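Exam question: for the step `[C@H]1([N:6]([C@H](c2onc(C)c2)CC1)C)CCCC.c1(ccc(cc1)F)[CH2:3][Br:5]>>CCCC[C@H]1CC[C@@H](c2cc(C)no2)[N@@+:6]1(C)[CH2:3]c1ccc(F)cc1.[Br-:5]`, how high does the barrier lie, and how long are N6-C3 and C3-Br5 at the saddle?

The forecaster's first thought was that two neutral partners would become a cation and an anion. The forecaster reasoned that only the mutual attraction of these charges would stabilize them, and it expected this to raise the barrier. The forecaster argued that the benzylic position would lower the barrier, and it thought bromide a good leaving group. Against that, the two substituted ring carbons beside N6 and its methyl group should hinder the approach of the benzyl group. The isoxazole should also slightly weaken the donor power of N6. The forecaster concluded that the barrier would exceed that of an unhindered amine with a simple alkyl bromide. For the geometry, the forecaster reasoned that charge separation would need C3-Br5 stretched well beyond its normal length. It expected the benzylic position to permit a rather loose transition state. It thought that the groups around N6 would keep the nitrogen from closing in, and it expected N6-C3 to remain clearly longer than in the product.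

The change drawn is a substitution of halide by a tertiary amine. The substrate holds a ring of five atoms. The ring nitrogen N6 bears a methyl group, and the two ring carbons bonded to it carry a butyl chain and a methylisoxazole ring. In the fluorobenzyl bromide, C3 bears Br5 and a fluorophenyl ring. N6-C3 forms and C3-Br5 breaks, and the products are an ammonium cation and bromide.

The energies and coordinates were taken from the neural network potential OrbMol v2. In what follows, the scale is gas-phase electronic energy, from the two partners' complex, unless said otherwise. The calculation returns a barrier of 29.3 kcal/mol. The blind guess of 23.0 kcal/mol for the barrier came out 6.3 kcal/mol too low. One initial conformer underlies the barrier.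

GFN2-xTB supplied the Wiberg bond orders and the charges. The two changing bonds show a bond order of 0.35 for N6-C3 in the transition structure and a bond order of 0.44 for C3-Br5. For the bond to bromine, the computed geometries have C3-Br5 at 1.96 Å at the reactant end of the path and C3-Br5 at 2.62 Å at the saddle. The forecast of 2.50 Å for C3-Br5 was 0.12 Å too short. For the new bond to nitrogen, the optimised structures have N6-C3 measuring 1.53 Å at the path's end and N6-C3 at 2.00 Å at the saddle. The guess of 2.08 Å for N6-C3 turned out 0.08 Å too long. The potential was built to copy ωB97M-V/def2-TZVPD.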